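Notes for later, on one step. The forecaster saw the structures, the bonds that change, the level, the medium and the question asked; it saw no number from the calculation.

The reaction as drawn: `C[c:2]1[n:5][n:1][cH:7][n:10][n:9]1.COB(OC)[CH:6]=[CH2:3]>>COB(OC)[C@@H:6]1[C@@H:7]2[N:1]=[N:5][C@@:2](C)([N:9]=[N:10]2)[CH2:3]1`.

As drawn, from left to right, this step is a Diels-Alder reaction of an azine with an alkene.

Partner A is `C[c:2]1[n:5][n:1][cH:7][n:10][n:9]1`, which bears N1, C2, N5, C7, N9 and N10, and partner B is `[CH2:3]=[CH:6]B(OC)OC`, which bears C3 and C6.

Reading the drawing: partner A is a six-membered ring of four nitrogens and two carbons, with the methyl group on C2 and a hydrogen on C7. In partner B, C6 carries the boron with its two methoxy groups, and C3 is the bare methylene end. C2-C3 and C7-C6 form, so two bonds form. C3-C6 drops to a single bond, while N5-N1 and N9-N10 rise to double bonds. The product has C2 and C7 linked by three bridges: N5-N1, N9-N10 and C3-C6.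

Now the forecast, from structures alone. The forecaster reasoned that C2 and C7 would be the electrophilic ends and that the alkene would supply the electrons. It argued that the empty boron orbital would pull electron density out of the double bond. That should make partner B a weak nucleophile and push the barrier upward. The forecaster reasoned that the methyl group would slightly lower the electrophilicity of C2. For the lengths, the forecaster argued that C3 would have the larger coefficient in the occupied orbital. It based this on the mistaken idea that delocalization onto boron would diminish the coefficient at C6, when such delocalization in fact diminishes it at the far carbon, C3. On the forecaster's premise, C2-C3 should be the shorter bond at the saddle point, and C7-C6 should stay noticeably longer. The forecaster reasoned that a strongly exothermic step would reach its saddle point with both new bonds still long, so the transition state should sit early on the path.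

Then the energies. The level is ωB97M-V/def2-TZVP//B3LYP-D3(BJ)/def2-SVP in the gas phase, the energies are given in electronic energy and a barrier is counted from the separated molecules, unless something else is named.

How high is the climb? The calculation gives a 10.3 kcal/mol barrier at ωB97M-V/def2-TZVP//B3LYP-D3(BJ)/def2-SVP in the gas phase, in electronic energy, above the separated molecules. The blind forecast of 21.0 kcal/mol for the barrier in electronic energy above the separated molecules at ωB97M-V/def2-TZVP//B3LYP-D3(BJ)/def2-SVP in the gas phase turned out 10.7 kcal/mol too high.

The step as a whole comes out at a -25.8 kcal/mol reaction energy at ωB97M-V/def2-TZVP//B3LYP-D3(BJ)/def2-SVP in the gas phase, in electronic energy, between the separate, relaxed molecules of the two sides. Between the frontier orbitals, the gap from the HOMO of partner B to the LUMO of partner A at B3LYP-D3(BJ)/def2-SVP, 4.3 eV, is smaller than the gap from the HOMO of partner A to the LUMO of partner B at B3LYP-D3(BJ)/def2-SVP, 5.8 eV.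

Now the saddle point itself. It has a single imaginary frequency of 429i cm-1, and the path runs in one stage.

Bond by bond, the optimised structure has C2-C3 at 2.11 Å at the transition state. The forecast of 2.18 Å for C2-C3 turned out 0.07 Å too long, which counts as a hit.

The other forming bond comes in with C7-C6 at 2.17 Å. The forecast of 2.38 Å for C7-C6 turned out 0.21 Å too long.

For comparison, there are C2-C3 at 1.56 Å at the product end of the path and C7-C6 at 1.57 Å.

Before going on to electrons, a definition: by bond order is meant the Wiberg bond order in the IAO basis, by charge the IAO charge, at B3LYP-D3(BJ)/def2-SVP.

On the charge flow, partner B has given up 0.11 e of charge at the transition state, and partner A has taken up 0.11 e of charge at the transition state.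

For the forming bonds, the bond order of C2-C3 at the transition state, 0.39, and that of C7-C6, 0.35, are about the same. The alkene bond of partner B shows C3-C6 with a bond order of 1.47 at the transition state. In the ring of partner A, the calculation has N9-N10 with a bond order of 1.61 and N5-N1 with a bond order of 1.61.

How far have the new bonds come? C2-C3 has covered 42% of the way to its product bond order, and C7-C6 has covered 38% of the way to its product bond order. On average the two forming bonds stand at 40% of their change in bond order, and the structure has a synchronicity of 0.95 at the transition state.

The blind forecast that the transition state would be early holds: the saddle point is early.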